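The reactant `C/[N:2]=[C:6](C)/[CH:4]=[CH:9]\C` is an open chain of four reacting atoms, N2, C6, C4 and C9. N2 carries a methyl group and is drawn with a double bond to C6. C6 bears a methyl group of its own and is joined by a single bond to C4. C4 carries only hydrogen and is drawn with a double bond to C9, the other end of the chain, which bears the last methyl group. In the product `C[N:2]1[C@@H:9](C)[CH:4]=[C:6]1C` the two ends are joined, so a four-membered ring has closed. C9-N2 forms. C4-C9 drops to a single bond, C6-C4 rises to a double bond, and C6-N2 drops to a single bond. C9 becomes a stereocentre with four different neighbours, and the three methyl groups stay where they were, on N2, C6 and C9.

From the structures alone, the forecaster reasoned that the chain gives up its conjugation on closing. It reasoned further that two trigonal centres would become tetrahedral with distorted angles inside a small ring. The product was therefore expected to lie above the reactant in energy, and the forecaster judged that none of the methyl groups would stabilise the transition state. The forecaster argued that the barrier should amount to the barrier of the reverse ring opening plus the energy cost of the closure. The forecaster inferred that the transition state should look like the ring, with the ends of the chain already rotated. It pictured the new bond and the rotation of the ends as one motion, so that no pause would interrupt the path.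

Two conventions come before the numbers: bond orders are Wiberg bond orders in the IAO basis, and what follows is electronic energy at B3LYP-D3(BJ)/def2-SVP in the gas phase wherever nothing else is named, with each barrier counted from the minimum at the reactant end of the path. The path is now followed from the reactant end, and the quantity to watch is the distance between the two ends of the chain. Where the bond changes set in, at 6% of the stretch of the path in which the bonds change the electronic energy at B3LYP-D3(BJ)/def2-SVP in the gas phase is 33.5 kcal/mol above the minimum at the reactant end of the path, with C9-N2 at 2.35 Å (bond order 0.17). What to look at next is the top of the profile. The calculation places there a barrier in electronic energy above the minimum at the reactant end of the path at B3LYP-D3(BJ)/def2-SVP in the gas phase that comes to 45.9 kcal/mol. A second treatment of the same geometries yields a barrier in electronic energy above the minimum at the reactant end of the path at ωB97M-V/def2-TZVP//B3LYP-D3(BJ)/def2-SVP in the gas phase that comes to 46.2 kcal/mol. Regarding the height, the blind forecast of 40.0 kcal/mol for the barrier in electronic energy above the minimum at the reactant end of the path at B3LYP-D3(BJ)/def2-SVP in the gas phase came out 5.9 kcal/mol too low. Where on the path does this summit stand? The answer is that the transition state comes at 43% of the stretch of the path in which the bonds change. On the question of its position, the blind forecast that the transition state would be late does not hold: judged by how far the bond changes have come, the transition state is central. Beyond the summit the same contact between the chain ends is followed toward the ring, and at 75% of the stretch of the path in which the bonds change the electronic energy at B3LYP-D3(BJ)/def2-SVP in the gas phase is 35.5 kcal/mol above the minimum at the reactant end of the path, with C9-N2 at 1.82 Å (bond order 0.80). The blind forecast that the path would run in one stage holds: along the path the bonds change in one stage.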